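How high is the barrier for this step, when one saddle point can be quoted as several different numbers?

Let us start from the drawing, `COC(=O)[C@@]1(Cl)C[C@@H:4]2[C:1](=O)[O:8][C@H:9]1[CH:3]=[CH:7]2>>O=[C:1]=[O:8].COC(=O)[C@@]1(Cl)C[CH:4]=[CH:7][CH:3]=[CH:9]1`. C1 is the carbonyl carbon of a lactone bridge, bonded to C4 on one side and to O8 on the other, and O8 is bonded to C9. C9 stands next to the ring carbon that carries the chlorine and the ester group. C4 stands next to the ring methylene. C3 and C7 are the two alkene carbons, with C3 on C9 and C7 on C4.

As drawn, C4-C1 and C9-O8 break. C4-C7 and C3-C9 rise to double bonds, C7-C3 drops to a single bond, and O8-C1 rises to a double bond. The step drawn here, read from left to right, is a retro-Diels-Alder loss of carbon dioxide from the bicyclic adduct of a 2-pyrone and an alkene.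

From the structures alone, what would one say? The forecaster reasoned that losing carbon dioxide should be easier than losing an alkene. The forecaster expected a clearly downhill reaction because a caged bicyclic lactone would give way to a relaxed diene and carbon dioxide. It reasoned that the gain should stay limited because the product would be a plain diene.

Now the number. Unless something else is named, barriers are counted from the reactant at its lowest located minimum and given in electronic energy, in the gas phase, at ωB97M-V/def2-TZVP//B3LYP-D3(BJ)/def2-SVP. For this saddle point, the calculation gives a barrier of 41.6 kcal/mol in electronic energy above the reactant at its lowest located minimum at ωB97M-V/def2-TZVP//B3LYP-D3(BJ)/def2-SVP in the gas phase. The blind forecast of 32.0 kcal/mol for the barrier in electronic energy above the reactant at its lowest located minimum at ωB97M-V/def2-TZVP//B3LYP-D3(BJ)/def2-SVP in the gas phase was 9.6 kcal/mol too low.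

That figure belongs to one method. Swap the method on those same structures, and the barrier in electronic energy above the reactant at its lowest located minimum in the gas phase, always with the saddle point and the minima on both sides as optimised at B3LYP-D3(BJ)/def2-SVP, comes to 34.3 kcal/mol at B3LYP-D3(BJ)/def2-SVP, 43.8 kcal/mol at M06-2X/6-31G(d), 42.0 kcal/mol at M06-2X/def2-TZVP, 37.9 kcal/mol at PBE0-D3(BJ)/def2-TZVP and 41.6 kcal/mol at ωB97M-V/def2-TZVP. Each shift can be read against the level that supplied the geometries. For the first pair, from B3LYP-D3(BJ)/def2-SVP to M06-2X/6-31G(d)//B3LYP-D3(BJ)/def2-SVP the barrier, counted from the reactant at its lowest located minimum, rises by 9.5 kcal/mol; both barriers are in electronic energy in the gas phase. In the next comparison, from B3LYP-D3(BJ)/def2-SVP to M06-2X/def2-TZVP//B3LYP-D3(BJ)/def2-SVP the barrier, counted from the reactant at its lowest located minimum, rises by 7.7 kcal/mol; both barriers are in electronic energy in the gas phase. In the last, from B3LYP-D3(BJ)/def2-SVP to PBE0-D3(BJ)/def2-TZVP//B3LYP-D3(BJ)/def2-SVP the barrier, counted from the reactant at its lowest located minimum, rises by 3.6 kcal/mol; both barriers are in electronic energy in the gas phase.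

The surrounding medium is the final thing varied here. Going from the gas phase to a conductor-like polarizable continuum model of acetonitrile at B3LYP-D3(BJ)/def2-SVP, in electronic energy, lowers the barrier, counted from the reactant at its lowest located minimum, by 1.5 kcal/mol. With the second model of that solvent, going from the gas phase to the SMD (solvation model based on density) continuum model of acetonitrile at B3LYP-D3(BJ)/def2-SVP, in electronic energy, lowers the barrier, counted from the reactant at its lowest located minimum, by 1.1 kcal/mol. Toluene comes next: going from the gas phase to a conductor-like polarizable continuum model of toluene at B3LYP-D3(BJ)/def2-SVP, in electronic energy, moves the barrier, counted from the reactant at its lowest located minimum, by 0.7 kcal/mol: the two values count as about the same. Its second model completes the set: going from the gas phase to the SMD (solvation model based on density) continuum model of toluene at B3LYP-D3(BJ)/def2-SVP, in electronic energy, moves the barrier, counted from the reactant at its lowest located minimum, by 0.5 kcal/mol: the two values count as about the same.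

Where does the step lead? The step has a -7.3 kcal/mol reaction energy in electronic energy between the minima at the two ends of the path at ωB97M-V/def2-TZVP//B3LYP-D3(BJ)/def2-SVP in the gas phase. It shows a -12.0 kcal/mol reaction energy in electronic energy between the minima at the two ends of the path at B3LYP-D3(BJ)/def2-SVP in the gas phase. It also comes with a -3.8 kcal/mol reaction energy in electronic energy between the separate, relaxed molecules of the two sides at ωB97M-V/def2-TZVP//B3LYP-D3(BJ)/def2-SVP in the gas phase. The blind forecast of -14.0 kcal/mol for the reaction energy in electronic energy between the separate, relaxed molecules of the two sides at ωB97M-V/def2-TZVP//B3LYP-D3(BJ)/def2-SVP in the gas phase was 10.2 kcal/mol too low.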